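At the board, we want the bonds that `CC[N+:4](=[CH2:9])[O-:2].CN(C)/[CH:3]=[CH:8]/C#N>>CC[N:4]1[CH2:9][C@@H:8](C#N)[C@H:3](N(C)C)[O:2]1` makes and breaks. C9-C8 forms, and O2-C3 forms. C9 is the methylene end of the nitrone, and O2 is its oxygen, with the negative formal charge; N4 carries the ethyl group and the positive formal charge. On the alkene, C3 carries the dimethylamino group and C8 carries the cyano group. C9-N4 drops to a single bond, and C8-C3 drops to a single bond. The drawn product therefore holds a ring of five atoms: N4, C9, C8, C3 and O2.

The step drawn here, read from left to right, is a 1,3-dipolar cycloaddition of a nitrone to an alkene.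

We are looking at one saddle point, and it is endo, with the five reacting atoms in a ring. That saddle point and the minima on both sides are optimised at B3LYP-D3(BJ)/def2-SVP, and every other level is a single point on those geometries. How high is the barrier at the geometry's own level? How far does it differ at each other level? And what reaction energy goes with each level? Here the level is B3LYP-D3(BJ)/def2-SVP in the gas phase, energies are told in electronic energy and a barrier is measured from the separated molecules, save where something else is named.

We write the shifts on the board before the barriers themselves, and we begin with the single point in the basis set of the geometry. From B3LYP-D3(BJ)/def2-SVP to PBE0-D3(BJ)/def2-SVP//B3LYP-D3(BJ)/def2-SVP the barrier, counted from the separated molecules, falls by 1.2 kcal/mol; both barriers are in electronic energy in the gas phase. Next we keep the functional of the geometry and change its basis set, and from B3LYP-D3(BJ)/def2-SVP to B3LYP-D3(BJ)/def2-TZVP//B3LYP-D3(BJ)/def2-SVP the barrier, counted from the separated molecules, rises by 4.9 kcal/mol; both barriers are in electronic energy in the gas phase. Two further shifts remain, and we take them in turn. For the first of them, from B3LYP-D3(BJ)/def2-SVP to M06-2X/def2-TZVP//B3LYP-D3(BJ)/def2-SVP the barrier, counted from the separated molecules, rises by 4.6 kcal/mol; both barriers are in electronic energy in the gas phase. For the second, from B3LYP-D3(BJ)/def2-SVP to ωB97M-V/def2-TZVP//B3LYP-D3(BJ)/def2-SVP the barrier, counted from the separated molecules, rises by 3.5 kcal/mol; both barriers are in electronic energy in the gas phase.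

Now the barriers themselves, in the same order. The calculation starts us off with a barrier of 6.4 kcal/mol at B3LYP-D3(BJ)/def2-SVP in the gas phase, in electronic energy, above the separated molecules. Beside it we write a barrier of 5.2 kcal/mol at PBE0-D3(BJ)/def2-SVP//B3LYP-D3(BJ)/def2-SVP in the gas phase, in electronic energy, above the separated molecules. The next line on the board is a barrier of 11.3 kcal/mol at B3LYP-D3(BJ)/def2-TZVP//B3LYP-D3(BJ)/def2-SVP in the gas phase, in electronic energy, above the separated molecules. Under that goes a barrier of 11.0 kcal/mol at M06-2X/def2-TZVP//B3LYP-D3(BJ)/def2-SVP in the gas phase, in electronic energy, above the separated molecules. Then comes a barrier of 9.9 kcal/mol at ωB97M-V/def2-TZVP//B3LYP-D3(BJ)/def2-SVP in the gas phase, in electronic energy, above the separated molecules. The remaining single point on these geometries gives a barrier of 5.4 kcal/mol at B3LYP-D3(BJ)/6-31G(d)//B3LYP-D3(BJ)/def2-SVP in the gas phase, in electronic energy, above the separated molecules.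

We turn to the product side of the step, keeping the same order. Here the calculation starts with a reaction energy of -20.6 kcal/mol at B3LYP-D3(BJ)/def2-SVP in the gas phase, in electronic energy, between the separate, relaxed molecules of the two sides. Beside it stands a reaction energy of -27.3 kcal/mol at PBE0-D3(BJ)/def2-SVP//B3LYP-D3(BJ)/def2-SVP in the gas phase, in electronic energy, between the separate, relaxed molecules of the two sides. Next we write a reaction energy of -14.6 kcal/mol at B3LYP-D3(BJ)/def2-TZVP//B3LYP-D3(BJ)/def2-SVP in the gas phase, in electronic energy, between the separate, relaxed molecules of the two sides. Under that goes a reaction energy of -25.3 kcal/mol at M06-2X/def2-TZVP//B3LYP-D3(BJ)/def2-SVP in the gas phase, in electronic energy, between the separate, relaxed molecules of the two sides. Then comes a reaction energy of -28.1 kcal/mol at ωB97M-V/def2-TZVP//B3LYP-D3(BJ)/def2-SVP in the gas phase, in electronic energy, between the separate, relaxed molecules of the two sides. The remaining single point gives a reaction energy of -23.3 kcal/mol at B3LYP-D3(BJ)/6-31G(d)//B3LYP-D3(BJ)/def2-SVP in the gas phase, in electronic energy, between the separate, relaxed molecules of the two sides.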